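`CC[S+:4]([CH2:3][CH3:9])[CH-:5]C(C)(C)C`

The bond that has to form is H9-C5, and the bonds that have to break are H9-C9 and C3-S4, in the step `CC[S+:4]([CH2:3][CH3:9])[CH-:5]C(C)(C)C>>[CH2:9]=[CH2:3].CC[S:4][CH2:5]C(C)(C)C`. As drawn, from left to right, this step is an alpha',beta elimination of a free sulfonium ylide over five centres, the ylide carbon taking the beta hydrogen, giving an alkene and a sulfide.

What does the reactant carry at its reacting atoms? The ylide `CC[S+:4]([CH-:5]C(C)(C)C)[CH2:3][CH3:9]` has the formal positive charge on S4, which bears three carbons: C5, C3 and the methylene carbon of an unlabelled ethyl group. C5 has the formal negative charge, one hydrogen and a tert-butyl group. C3 and C9 make up the labelled ethyl group: C3 is its methylene carbon, on S4, and C9 is its methyl carbon, which holds H9 and two other hydrogens.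

Where does H9 go? It passes from C9 to C5, and these two carbons are linked through C3 and S4.

What is new in the products? One product is `[CH2:9]=[CH2:3]`, where C9-C3 rises to a double bond and each of these carbons is a methylene end. The other is `CC[S:4][CH2:5]C(C)(C)C`, where H9 is the new hydrogen on C5, now a neutral methylene carbon, and S4 is a neutral sulfide sulfur bearing two carbons.

Electronic energies in the gas phase, barriers from the reactant at its lowest located minimum; both levels on geometries from B3LYP-D3(BJ)/def2-SVP. This step's barrier reads 8.9 kcal/mol at B3LYP-D3(BJ)/def2-SVP and 17.1 kcal/mol at ωB97M-V/def2-TZVP, a move by +8.2 kcal/mol. The moves of 62 steps computed alike in its class have the median +9.0 kcal/mol; eight of ten of those steps lie between +7.3 kcal/mol and +10.2 kcal/mol: this step lies inside that span. Take the barrier at B3LYP-D3(BJ)/def2-SVP of a next step computed alike and add the median of its class; the barrier at ωB97M-V/def2-TZVP should lie within 1.7 kcal/mol of that: in eight of ten cases or more a counted step stayed within the allowance. This step's own barriers, 8.9 kcal/mol at B3LYP-D3(BJ)/def2-SVP and 17.1 kcal/mol at ωB97M-V/def2-TZVP, differ by 8.2 kcal/mol; counting the median in, the sum is 17.9 kcal/mol, the distance 0.8 kcal/mol: within the allowance. This step is itself among the 62 steps counted.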